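Begin with the groups in this drawing: `COC=[C:3]=[O:7].O=[C:4]=[CH:5]C(F)(F)F>>CO/C=[C:3]1/[O:7][C:4](=O)[C@H:5]1C(F)(F)F`. You find a methoxy group on the carbon next to C3, and a trifluoromethyl group and one hydrogen on C5. As drawn, from left to right, this step is a [2+2] cycloaddition of two ketenes to a 4-alkylidene beta-lactone (the diketene type). What is each molecule on the left? In the one that holds C3, a ketene, C3 has a double bond to O7 and a double bond to the carbon that bears the methoxy group and one hydrogen. The other is a ketene too: C4 has a double bond to its own oxygen and a double bond to C5. And the right side? It is one molecule, and it holds a four-membered ring. Which bonds are new? C5-C3 forms between the two molecules, and C4-O7 forms between them as well. What is lost? C5-C4 drops to a single bond, and C3-O7 drops to a single bond. Outside the ring, C4 bears a carbonyl oxygen, and C3 has a double bond to the carbon with the methoxy group. C5 is drawn as a stereocentre, with its hydrogen and its trifluoromethyl group. Electronic energies in the gas phase are used throughout; by reaction energy is meant the difference between the separate, relaxed molecules of the two sides; the two levels differ in how the energy is computed, not in the structures: the geometries are those of B3LYP-D3(BJ)/def2-SVP. At B3LYP-D3(BJ)/def2-SVP this step's reaction energy is -37.4 kcal/mol; at B3LYP-D3(BJ)/def2-TZVP it is -29.6 kcal/mol; the shift is +7.8 kcal/mol. For this class (134 counted steps), the same change of level shifts the reaction energy by +6.4 kcal/mol in the median, by +5.9 kcal/mol to +7.2 kcal/mol in eight of ten; this step, not one of those counted, lies over that span. With a further step of this class in hand, add 6.4 kcal/mol to the value at B3LYP-D3(BJ)/def2-SVP, and the result estimates that step's reaction energy at B3LYP-D3(BJ)/def2-TZVP, usually to within 0.8 kcal/mol, as far as that span reaches from the median; that margin is on the change of level alone. On this step: -37.4 kcal/mol plus 6.4 kcal/mol gives -31.0 kcal/mol, against -29.6 kcal/mol at B3LYP-D3(BJ)/def2-TZVP, a gap of 1.4 kcal/mol, outside the margin.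

How often such an estimate holds was counted on some computed cases of the class; for further cases it may hold less often.

B3LYP-D3(BJ)/def2-TZVP puts this step's reaction energy too high: on the same geometries ωB97M-V/def2-TZVP gives -36.1 kcal/mol.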